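The forecaster thought straight away of the tertiary carbon on the sulfur. The step as drawn is `C/[CH:2]=[CH:9]/[C:3](C)(C)[S:4][C:7]#[N:8]>>C[C@H:2]([CH:9]=[C:3](C)C)[N:8]=[C:7]=[S:4]`. The step drawn here, read from left to right, is a [3,3]-sigmatropic rearrangement of an allylic cyanate or thiocyanate to an isocyanate or isothiocyanate.

Take the left-hand structure atom by atom. C3 carries two methyl groups and the sulfur S4, and it is joined to C9. C9 is double-bonded to C2, and C2 carries the remaining methyl group. S4 is bonded to C7, and C7 is triply bonded to N8, so the sulfur bears a cyano group. Comparing the two drawings, N8-C2 forms and S4-C3 breaks. C9-C2 drops to a single bond, while C3-C9 rises to a double bond. At the other end of the molecule, C7-S4 rises to a double bond and N8-C7 goes from triple to double. The reacting atoms C2, C9, C3, S4, C7 and N8 form a ring of six atoms at the transition state.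

The forecaster reasoned that a sulfur-carbon bond at a tertiary centre should be long and weak from the outset. It reasoned too that the two methyl groups on C3 should support the partial positive character developing there as the bond parts. The forecaster argued that a soft, polarizable sulfur with long bonds should give a loose transition state. Such a transition state would have the sulfur-carbon bond stretched well beyond its normal length. The forming nitrogen-carbon bond should still be long at that point. The forecaster concluded that the two partial bonds should be about equally advanced and that the transition state should be central. The forecaster expected the tertiary carbon and its two methyl groups to ease the barrier.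

Start with the bond that has to go. The optimised structures begin with S4-C3 at 1.92 Å at the reactant end of the path. The saddle point has S4-C3 at 2.79 Å at the transition state. The forecast of 2.60 Å for S4-C3 turned out 0.19 Å too short.

Now the new bond, at the other end of the six-atom ring. The same saddle point has N8-C2 at 2.23 Å. The forecast of 2.20 Å for N8-C2 turned out 0.03 Å too short, which counts as a hit. The finished bond appears in the computed structures as N8-C2 at 1.45 Å at the product end of the path.

How far has each of these two bonds travelled by the saddle point? By bond order is meant the Wiberg bond order in the IAO basis, by charge the IAO charge, at B3LYP-D3(BJ)/def2-SVP. The bond being made and the bond being broken come out with an N8-C2 bond order of 0.24 at the transition state and an S4-C3 bond order of 0.21. Along the carbon chain, the calculation has a C3-C9 bond order of 1.48 and a C9-C2 bond order of 1.42. In the sulfur, carbon and nitrogen unit, the figures are a C7-S4 bond order of 1.51 and an N8-C7 bond order of 2.42.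

Put as progress along the path, N8-C2 has made 25% of its change in bond order. For the bond being broken, S4-C3 has made 76% of its change in bond order. At the transition state, N8-C2 is less advanced than S4-C3. The breaking bond thus runs ahead, against the blind forecast that the two would be about equally advanced. Taking the pair as one, the two forming and breaking bonds have made 50% of their change in bond order on average at the transition state. The blind forecast that the transition state would be central holds: this is a central transition state.

The charges on the sulfur and nitrogen ends come next. The path opens with S4 with a charge of 0.18 e at the reactant end of the path and N8 with a charge of -0.24 e. The saddle point carries S4 with a charge of -0.09 e at the transition state and N8 with a charge of -0.34 e.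

That leaves the energy of the step. The level is ωB97M-V/def2-TZVP//B3LYP-D3(BJ)/def2-SVP in the gas phase, the energies are given in free energy (low modes after Grimme, 1 atm) and a barrier is counted from the reactant at its lowest located minimum, unless something else is named. Between the two ends of the rearrangement the calculation has a reaction energy that comes to -3.6 kcal/mol in free energy (low modes after Grimme, 1 atm) between the reactant and the product, each at its lowest located minimum at ωB97M-V/def2-TZVP//B3LYP-D3(BJ)/def2-SVP in the gas phase.

What does a surrounding medium do to the climb? At B3LYP-D3(BJ)/def2-SVP, in electronic energy, the SMD (solvation model based on density) continuum model of acetonitrile in place of the gas phase lowers the barrier, counted from the reactant at its lowest located minimum, by 2.7 kcal/mol. For the other solvent, at B3LYP-D3(BJ)/def2-SVP, in electronic energy, the SMD (solvation model based on density) continuum model of toluene in place of the gas phase lowers the barrier, counted from the reactant at its lowest located minimum, by 1.7 kcal/mol.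

How high is the barrier itself, across the methods tried? With the saddle point and the minima on both sides kept as optimised at B3LYP-D3(BJ)/def2-SVP, the barrier in free energy (low modes after Grimme, 1 atm) above the reactant at its lowest located minimum in the gas phase comes to 13.1 kcal/mol at B3LYP-D3(BJ)/def2-SVP, 20.9 kcal/mol at M06-2X/6-311+G(d,p), 20.9 kcal/mol at M06-2X/6-31G(d), 16.6 kcal/mol at PBE0-D3(BJ)/def2-SVP and 22.0 kcal/mol at ωB97M-V/def2-TZVP. The blind forecast of 25.0 kcal/mol for the barrier in free energy (low modes after Grimme, 1 atm) above the reactant at its lowest located minimum at ωB97M-V/def2-TZVP//B3LYP-D3(BJ)/def2-SVP in the gas phase turned out 3.0 kcal/mol too high.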